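`FC(F)(F)c1ccc(-[c:3]2[n:7][n:4][cH:8][n:10][n:9]2)cc1.CO[C:5]#[CH:11]`

What happens to this reaction when the methyl group on C5 is replaced by a methoxy group?

The bonds to be made in `FC(F)(F)c1ccc(-[c:3]2[n:7][n:4][cH:8][n:10][n:9]2)cc1.CO[C:5]#[CH:11]>>CO[C:5]1=[CH:11][C@@H:8]2[N:4]=[N:7][C@@:3]1(c1ccc(C(F)(F)F)cc1)[N:9]=[N:10]2` are C3-C5 and C8-C11; nothing leaves, and all six ring atoms stay in the product. Take the two partners one at a time. In the ring of `FC(F)(F)c1ccc(-[c:3]2[n:7][n:4][cH:8][n:10][n:9]2)cc1`, C3 and C8 stand opposite each other: C3 carries the aryl group and C8 a hydrogen. C5 and C11 are the two ends of the triple bond in `[CH:11]#[C:5]OC`. As drawn, that triple bond C5-C11 ends up as a double bond. In the ring, C3-N7, C3-N9, N4-C8 and N10-C8 drop to single bonds, while N7-N4 and N9-N10 rise to double bonds.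

Now put the other partner beside it: `[CH:11]#[C:5]C`. The ring partner is the same, and C11 carries a hydrogen in both members. The one change stands on C5, an atom that gains a bond. In the methoxy member, oxygen is bonded directly to C5; in the methyl member, carbon is.

That leaves us with three questions. What happens to the barrier? What happens to each new bond at the transition state? Where does the step end?

Let us take the barrier to begin with. Energies are given in electronic energy at ωB97M-V/def2-TZVP//B3LYP-D3(BJ)/def2-SVP in the gas phase and a barrier is counted from the separated molecules, unless something else is named. For this pair, going from the methyl member to the methoxy member lowers the barrier in electronic energy above the separated molecules at ωB97M-V/def2-TZVP//B3LYP-D3(BJ)/def2-SVP in the gas phase by 1.3 kcal/mol, from 17.3 kcal/mol to 16.0 kcal/mol.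

Next, look at each transition state. The changed group stands on C5. The bond to ask about now is C3-C5. By bond order is meant the Wiberg bond order in the IAO basis, at B3LYP-D3(BJ)/def2-SVP. How far has C3-C5 come? In the calculation, the share of its change in bond order that C3-C5 has made at the transition state of the methyl member, 22%, is larger than that at the transition state of the methoxy member, 14%.

Then turn to C8-C11, the bond between the two carbons that carry hydrogens. How does it stand beside C3-C5 in each member? Member by member, at the transition state of the methyl member, C8-C11 is further along than C3-C5, and at the transition state of the methoxy member, C8-C11 is further along than C3-C5. The two members are about the same in the mean share of their change in bond order that the two forming bonds have made and the share of its change in bond order that C8-C11 has made, all at the transition state.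

How evenly do the two new bonds form? Here, the synchronicity at the transition state of the methyl member, 0.71, is larger than that at the transition state of the methoxy member, 0.48. As for the place on the path, the transition state is early in both members.

Now for the end of the step, with each product set against its separated partners. For this pair, the reaction energy in electronic energy between the separate, relaxed molecules of the two sides at ωB97M-V/def2-TZVP//B3LYP-D3(BJ)/def2-SVP in the gas phase for the methyl member, -37.3 kcal/mol, is higher than that for the methoxy member, -46.3 kcal/mol.

Finally, set the two barriers side by side once again: the barrier in electronic energy above the separated molecules at B3LYP-D3(BJ)/def2-SVP in the gas phase for the methyl member, 12.7 kcal/mol, is higher than that for the methoxy member, 9.8 kcal/mol.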